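`C[c:2]1c(=O)o[cH:4][cH:8][cH:1]1.FC(F)(F)[C:9]#[CH:3]>>C[C@@:2]12C(=O)O[C@@H:4]([CH:8]=[CH:1]1)[CH:3]=[C:9]2C(F)(F)F`

`C[c:2]1c(=O)o[cH:4][cH:8][cH:1]1.CO[C:9]#[CH:3]>>CO[C:9]1=[CH:3][C@H:4]2OC(=O)[C@:2]1(C)[CH:1]=[CH:8]2`

Read from left to right, both reactions drawn here are of one class: each is a Diels-Alder reaction of a 2-pyrone with an alkyne.

The single change between the two structures sits on the alkyne: the trifluoromethyl member carries a trifluoromethyl group on C9, and the methoxy member carries a methoxy group there, joined to C9 through its oxygen. C3, the other alkyne carbon, bears a hydrogen in both. The pyrone is the same molecule in both members: a six-membered lactone ring of five carbons and one oxygen, with a methyl group on C2, the ring carbon next to the carbonyl carbon. C4 is bonded to the ring oxygen, and C1 and C8 link C2 to C4. In both reactions two bonds form, C2-C9 and C4-C3, and no bond breaks as drawn. C2-C1 and C8-C4 drop to single bonds, C1-C8 rises to a double bond, and the C9-C3 triple bond becomes a double bond. The changed group stands directly on C9, an atom that gains a bond, and in the product C9 is bonded to C2, which holds the methyl group. Each product is a bridged bicyclic lactone: C2 and C4 are the bridgeheads, linked by three bridges of two atoms each, namely C1 and C8, C9 and C3, and the carbonyl carbon and ring oxygen.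

For either member a barrier is the height above the separated molecules; one set of geometries, from B3LYP-D3(BJ)/def2-SVP, serves both levels; at 1.0 kcal/mol or less a gap counts as too close to call; the kind of energy and the medium stay the same throughout: electronic energy, in the gas phase.

The barriers at B3LYP-D3(BJ)/def2-SVP are 15.8 kcal/mol for the trifluoromethyl member and 17.6 kcal/mol for the methoxy member: the two lie 1.8 kcal/mol apart, and the trifluoromethyl member has the lower barrier.

The trifluoromethyl member's barrier stands at 20.3 kcal/mol and the methoxy member's at 21.2 kcal/mol at B3LYP-D3(BJ)/def2-TZVP, a gap of 0.9 kcal/mol: too close to call.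

From B3LYP-D3(BJ)/def2-SVP to B3LYP-D3(BJ)/def2-TZVP the trifluoromethyl member's barrier moves by +4.5 kcal/mol and the methoxy member's by +3.6 kcal/mol; taken as the methoxy member's barrier less the trifluoromethyl member's, the gap is +1.8 kcal/mol at B3LYP-D3(BJ)/def2-SVP and +0.9 kcal/mol at B3LYP-D3(BJ)/def2-TZVP, a move of 0.9 kcal/mol.

For the 550 pairs counted in this class, which 320 reactions make up, the same change of level moves a barrier by 3.7 kcal/mol in the median and a pair's gap by 0.6 kcal/mol, sizes without sign; eight of ten gaps move by 1.0 kcal/mol or less; taken over the 355 pairs whose gap is called at B3LYP-D3(BJ)/def2-SVP: the same order at B3LYP-D3(BJ)/def2-TZVP in 307, the other order in none, too close to call in 48; this pair is one of those counted.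

When a further pair of the class is taken up, the estimate of the gap at B3LYP-D3(BJ)/def2-TZVP is the gap at B3LYP-D3(BJ)/def2-SVP, to within 1.0 kcal/mol in eight cases of ten; the barriers themselves move at least twice as far: 3.7 kcal/mol in the median against 0.6 kcal/mol; the 1.0 kcal/mol comes from the spread of the gaps' moves and says nothing of the error of either level.

This pair's own move of the gap, 0.9 kcal/mol, lies within the 1.0 kcal/mol that covers eight cases of ten; and the order that is called at B3LYP-D3(BJ)/def2-SVP cannot be called at B3LYP-D3(BJ)/def2-TZVP.

How often such an estimate holds was counted on some computed cases of the class; for further cases it may hold less often.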